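What did the forecaster have to go on, and what was kept from it? It had the drawn reactant `O=C(O)[C@H:7]1[CH-:2][N@H+:6]1O`, the drawn product `O=C(O)/[CH:7]=[CH:2]\[NH:6]O`, and the bonds that change. It had no energy, no length and no picture of the saddle point.

The structures themselves say this. The reactant is a ring of three atoms, C2, N6 and C7. C2 carries a formal negative charge, and N6 carries a formal positive charge, a hydrogen and a hydroxyl group. C7 bears the carboxylic acid group. In the product the ring is gone: N6-C7 breaks, C2-C7 rises to a double bond, and the formal charges have disappeared.

How would one reason from that to a barrier? The forecaster pictured the lone pair on C2 pushing into C2-C7 and expelling N6 from C7. The forecaster judged the reactant to be a species of high energy, since it saw a localised carbanion next to a cationic nitrogen in a small ring. The product should by contrast be a neutral molecule with its double bond conjugated to the acid group. The forecaster thought that the acid group would take up density arriving at C7, and that the hydroxyl group would make N6 leave C7 with greater ease. It reasoned that the main push would come from turning an ammonium nitrogen into a neutral amine. A small barrier was therefore expected. The forecaster argued that so strongly downhill a step should have an early transition state, so it expected N6-C7 to be stretched only somewhat beyond its length in the ring.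

What has to be known first is whether a genuine saddle point links the two structures. The optimised saddle point has a single imaginary frequency of 538i cm-1, and the path runs in one stage.

How long is the breaking bond there? The starting geometry has N6-C7 measuring 1.49 Å at the reactant end of the path. The saddle point has N6-C7 measuring 1.73 Å at the transition state. On this distance, the forecast of 1.75 Å for N6-C7 is 0.02 Å longer than the calculated value and counts as a hit.

A length alone does not tell what is left of a bond, and a second measure needs a definition: by bond order is meant the Wiberg bond order in the IAO basis, by charge the IAO charge, at B3LYP-D3(BJ)/def2-SVP. By that measure the saddle point shows a bond order of 0.63 for N6-C7 at the transition state and a bond order of 1.11 for C2-C7. Counted along the whole change, N6-C7 stands at 33% of its change in bond order. Where does that place the saddle point on the path? The blind forecast that the transition state would be early holds: the saddle point is early.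

How high is the climb, and what does the answer depend on? A convention comes before any energy: unless something else is named, an energy here is an electronic energy at ωB97M-V/def2-TZVP on geometries from B3LYP-D3(BJ)/def2-SVP in the gas phase, and a barrier is counted from the minimum at the reactant end of the path. Across the ring opening as a whole, the two minima are separated by a reaction energy in electronic energy between the minima at the two ends of the path at ωB97M-V/def2-TZVP//B3LYP-D3(BJ)/def2-SVP in the gas phase that comes to -68.9 kcal/mol. For the climb, three functionals were tried on one set of geometries: with the saddle point and the minima on both sides kept as optimised at B3LYP-D3(BJ)/def2-SVP, the barrier in electronic energy above the minimum at the reactant end of the path in the gas phase comes to 5.5 kcal/mol at B3LYP-D3(BJ)/def2-SVP, 10.2 kcal/mol at M06-2X/def2-TZVP and 9.1 kcal/mol at ωB97M-V/def2-TZVP. Set against the last of these three values, the blind forecast of 6.0 kcal/mol for the barrier in electronic energy above the minimum at the reactant end of the path at ωB97M-V/def2-TZVP//B3LYP-D3(BJ)/def2-SVP in the gas phase lies 3.1 kcal/mol under the calculated value.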